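As drawn, the diazo compound `CC[C:9](C)=[N+:4]=[N-:2]` carries a methyl and an ethyl group on C9, the carbon joined to N4, and N2 stands at the open end of the chain. In its partner `O=C[CH:3]=[CH2:1]` the aldehyde group sits on C3, and C1 is the unsubstituted methylene end. C9-C1 forms and N2-C3 forms, so a ring closes, and the product `CC[C@@:9]1(C)[N:4]=[N:2][C@@H:3](C=O)[CH2:1]1` has a quaternary C9 and the aldehyde group on the carbon next to N2. At the saddle point the reacting atoms form a ring of five, with the enal in its s-cis shape.

From the structures alone, the forecaster reasoned that the aldehyde group would make the alkene a good acceptor for the dipole. It reasoned that the two alkyl groups on the diazo carbon should push the same way. The forecaster concluded that the climb should not be a demanding one for a closed-shell ring closure. For the reaction energy, the forecaster argued that weak pi bonds would be traded for sigma bonds in an easy ring, and it expected a large release of energy.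

A convention is needed before any energy is quoted: unless something else is named, an energy here is an electronic energy at ωB97M-V/def2-TZVP on geometries from B3LYP-D3(BJ)/def2-SVP in the gas phase, and a barrier is counted from the separated molecules. On that footing the calculation finds a 2.8 kcal/mol barrier in electronic energy above the separated molecules at ωB97M-V/def2-TZVP//B3LYP-D3(BJ)/def2-SVP in the gas phase. As to the height of the saddle point, the blind forecast of 12.0 kcal/mol for the barrier in electronic energy above the separated molecules at ωB97M-V/def2-TZVP//B3LYP-D3(BJ)/def2-SVP in the gas phase lies 9.2 kcal/mol over the calculated value. The two sides of the equation are separated by a reaction energy of -41.4 kcal/mol in electronic energy between the separate, relaxed molecules of the two sides at ωB97M-V/def2-TZVP//B3LYP-D3(BJ)/def2-SVP in the gas phase. The blind forecast of -38.0 kcal/mol for the reaction energy in electronic energy between the separate, relaxed molecules of the two sides at ωB97M-V/def2-TZVP//B3LYP-D3(BJ)/def2-SVP in the gas phase lies 3.4 kcal/mol over the calculated value.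

The same saddle point can be quoted in other kinds of energy. With vibrations included at their lowest level, going from electronic energy to electronic energy with zero-point energy at B3LYP-D3(BJ)/def2-SVP in the gas phase raises the barrier, counted from the separated molecules, by 2.0 kcal/mol. As for the enthalpy, going from electronic energy to enthalpy at B3LYP-D3(BJ)/def2-SVP in the gas phase moves the barrier, counted from the separated molecules, by 1.0 kcal/mol, which counts as about the same. The free energy is a different matter: going from electronic energy to free energy (harmonic, 1 atm) at B3LYP-D3(BJ)/def2-SVP in the gas phase raises the barrier, counted from the separated molecules, by 15.8 kcal/mol. In the treatment of low modes after Grimme, each vibration's entropy lies between that of a harmonic oscillator and that of a free rotor, closer to the rotor the softer the vibration, while zero-point energy and enthalpy stay harmonic. Treated in this way, the step has an 18.5 kcal/mol barrier in free energy (low modes after Grimme, 1 atm) above the separated molecules at ωB97M-V/def2-TZVP//B3LYP-D3(BJ)/def2-SVP in the gas phase. With the other standard state it has a 16.6 kcal/mol barrier in free energy (low modes after Grimme, 1 M) above the separated molecules at ωB97M-V/def2-TZVP//B3LYP-D3(BJ)/def2-SVP in the gas phase.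

There remains the starting point of the count. The two partners form a complex on their way to the ring, and counting from it leaves a 6.9 kcal/mol barrier in electronic energy above the complex of the two partners at ωB97M-V/def2-TZVP//B3LYP-D3(BJ)/def2-SVP in the gas phase. In free energy the same zero yields a 9.1 kcal/mol barrier in free energy (low modes after Grimme, 1 atm) above the complex of the two partners at ωB97M-V/def2-TZVP//B3LYP-D3(BJ)/def2-SVP in the gas phase. For the distance between the two zeros at the level of the geometries, counted from the complex of the two partners the barrier in electronic energy at B3LYP-D3(BJ)/def2-SVP in the gas phase is 7.4 kcal/mol higher than counted from the separated molecules. The depth of the complex is no sharp number here: in a double-zeta basis close partners borrow each other's basis functions, and that lowers both the complex and the transition state by a few kcal/mol against the separated molecules.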